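In `[H]/[N:2]=[CH:1]/C`, C1 carries a methyl group and a hydrogen and is double-bonded to N2, which carries a hydrogen of its own. In `C[C:5](O)([OH:7])[CH2:9]N`, C5 carries a methyl group, a second hydroxyl group, the hydroxyl group of O7 with its hydrogen H7, and C9, a methylene carbon with an amino group on it. The reaction as drawn is `[H]/[N:2]=[CH:1]/C.C[C:5](O)([OH:7])[CH2:9]N>>C[C:5](O)=[O:7].C[CH:1]([NH2:2])[CH2:9]N`. Read across the arrow, H7 passes from O7 to N2, and C9 passes from C5 to C1. Two bonds form, C1-C9 and N2-H7, and two break, C9-C5 and H7-O7. C5-O7 rises to a double bond, and C1-N2 drops to a single bond. C5 ends up in a carboxylic acid group, while C1 ends up bearing its methyl group, the amino group of N2 and C9 with its amino group. At the saddle point of this step the reacting atoms form a ring of six atoms: C1, N2, H7, O7, C5 and C9.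

This saddle point and the minima on both sides were optimised at B3LYP-D3(BJ)/def2-SVP in the gas phase. Three further levels, B3LYP/def2-SVP, M06-2X/def2-TZVP and ωB97M-V/def2-TZVP, are single points on those geometries. How far does the barrier of this step differ from one level to another, and how high is it at each? What is the energy of the reaction at each level?

Barriers are counted from the separated molecules; unless something else is named they are given in electronic energy, in the gas phase, at B3LYP-D3(BJ)/def2-SVP. The first single point keeps the basis set of the optimisation: going from B3LYP-D3(BJ)/def2-SVP to B3LYP/def2-SVP//B3LYP-D3(BJ)/def2-SVP, in electronic energy in the gas phase, raises the barrier, counted from the separated molecules, by 7.4 kcal/mol. The next single point uses another functional and another basis set, and here going from B3LYP-D3(BJ)/def2-SVP to M06-2X/def2-TZVP//B3LYP-D3(BJ)/def2-SVP, in electronic energy in the gas phase, raises the barrier, counted from the separated molecules, by 13.3 kcal/mol. With the last single point, going from B3LYP-D3(BJ)/def2-SVP to ωB97M-V/def2-TZVP//B3LYP-D3(BJ)/def2-SVP, in electronic energy in the gas phase, raises the barrier, counted from the separated molecules, by 14.3 kcal/mol. That leaves the heights themselves. As computed, on the geometries optimised at B3LYP-D3(BJ)/def2-SVP, the saddle point's and those of the minima on both sides, the barrier in electronic energy above the separated molecules in the gas phase comes to 53.9 kcal/mol at B3LYP-D3(BJ)/def2-SVP, 61.2 kcal/mol at B3LYP/def2-SVP, 67.2 kcal/mol at M06-2X/def2-TZVP and 68.1 kcal/mol at ωB97M-V/def2-TZVP.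

The same four levels also give the energy of the step as a whole. The level of the optimisation yields a reaction energy in electronic energy between the separate, relaxed molecules of the two sides at B3LYP-D3(BJ)/def2-SVP in the gas phase that comes to -18.5 kcal/mol. The first single point yields a reaction energy in electronic energy between the separate, relaxed molecules of the two sides at B3LYP/def2-SVP//B3LYP-D3(BJ)/def2-SVP in the gas phase that comes to -18.8 kcal/mol. The next one comes out with a reaction energy in electronic energy between the separate, relaxed molecules of the two sides at M06-2X/def2-TZVP//B3LYP-D3(BJ)/def2-SVP in the gas phase that comes to -16.8 kcal/mol. The last single point yields a reaction energy in electronic energy between the separate, relaxed molecules of the two sides at ωB97M-V/def2-TZVP//B3LYP-D3(BJ)/def2-SVP in the gas phase that comes to -17.7 kcal/mol.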